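The diene `C/[CH:2]=[CH:4]/[CH:7]=[CH:5]/Cl` carries a methyl group on C2 and a chlorine on C5, the two ends of its four-carbon chain. The aldehyde `CCOC[CH:6]=[O:9]` has its carbonyl carbon C6 joined to a methylene that holds an ethoxy group. In the partner `FC[CH:6]=[O:9]` the same methylene holds a fluorine. The varied group therefore sits on the carbon next to C6, one atom away from the reacting atoms, and the diene stays as it is.

Which bonds have to change? The ethoxy member is drawn as `C/[CH:2]=[CH:4]/[CH:7]=[CH:5]/Cl.CCOC[CH:6]=[O:9]>>CCOC[C@@H:6]1[C@H:2](C)[CH:4]=[CH:7][C@H:5](Cl)[O:9]1`. C2-C6 forms and C5-O9 forms, and a six-membered ring closes through C4 and C7. C6-O9 drops to a single bond. C2-C4 and C7-C5 drop to single bonds as well, while C4-C7 rises to a double bond. The fluoro member makes the same changes at the same labels.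

What should the varied group do to the barrier? The forecaster reasoned that anything pulling density away from C6 would lower the acceptor orbital of the aldehyde and with it the barrier. It expected fluorine to withdraw more strongly than the ethoxy oxygen. The forecaster also argued that the longer ethoxymethyl group would pay a price near C2. The forecaster reasoned that the one carbon between the group and C6 would temper both effects. It expected the fluoro member to have the lower barrier.

For the energies that come now, unless something else is named, barriers are counted from the separated molecules and given in electronic energy, in the gas phase, at ωB97M-V/def2-TZVP//B3LYP-D3(BJ)/def2-SVP. On the direction of the effect: the blind forecast that the fluoro member would have the lower barrier holds: the barrier in electronic energy above the separated molecules at ωB97M-V/def2-TZVP//B3LYP-D3(BJ)/def2-SVP in the gas phase for the ethoxy member, 25.7 kcal/mol, is higher than that for the fluoro member, 22.3 kcal/mol. The blind forecast of 1.5 kcal/mol for the gap by which the fluoro member would lie below the other, both barriers taken in electronic energy above the separated molecules at ωB97M-V/def2-TZVP//B3LYP-D3(BJ)/def2-SVP in the gas phase, came out 1.9 kcal/mol too small, which counts as a hit. Set side by side, the barrier in electronic energy above the separated molecules at ωB97M-V/def2-TZVP//B3LYP-D3(BJ)/def2-SVP in the gas phase of the ethoxy member lies 3.4 kcal/mol above that of the fluoro member.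

What do the two transition states look like? Bond orders are Wiberg bond orders in the IAO basis and charges are IAO charges, at B3LYP-D3(BJ)/def2-SVP. The group stands next to C6. The bond to ask about is C2-C6, and then C5-O9. C2-C6 is further along than C5-O9 at the transition state of the fluoro member, and C2-C6 is further along than C5-O9 at the transition state of the ethoxy member.

Where on the path do these structures stand, and how do they compare in detail? The transition state is central in both members. The two members are about the same in the mean share of their change in bond order that the two forming bonds have made, the charge on C2, the charge on C5, the charge on C6, the charge on O9 and the synchronicity, all at the transition state.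

Where does the step end? The two products are `CCOC[C@H]1O[C@@H](Cl)C=C[C@H]1C` for the ethoxy member and `C[C@@H]1C=C[C@H](Cl)O[C@@H]1CF` for the fluoro member. For these two ends of the path, the reaction energy in electronic energy between the separate, relaxed molecules of the two sides at ωB97M-V/def2-TZVP//B3LYP-D3(BJ)/def2-SVP in the gas phase for the fluoro member, -30.1 kcal/mol, is lower than that for the ethoxy member, -28.8 kcal/mol.

The closing comparison returns to the barriers: the barrier in electronic energy above the separated molecules at B3LYP-D3(BJ)/def2-SVP in the gas phase for the ethoxy member, 19.8 kcal/mol, is higher than that for the fluoro member, 16.6 kcal/mol.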